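`CS[CH:8]=[C:5]=O.CC(C)(C)OC[CH:7]=[O:3]`

Two bonds have to be made here: C8-C7 forms and C5-O3 forms. In the same step, C8-C5 drops to a single bond and C7-O3 drops to a single bond. No atom leaves, and the whole reaction, `CS[CH:8]=[C:5]=O.CC(C)(C)OC[CH:7]=[O:3]>>CS[C@H:8]1[C:5](=O)[O:3][C@H:7]1COC(C)(C)C`, joins two molecules into one.

One molecule is the ketene `CS[CH:8]=[C:5]=O`. A methyl group sits on sulfur, the sulfur sits on C8, C8 is doubly bound to C5, and C5 is doubly bound to an oxygen that carries no label. C8 also holds one hydrogen, so the methylthio group is the one substituent on the ketene's end carbon. C5 holds no hydrogen and has no substituent.

The other molecule is the aldehyde `CC(C)(C)OC[CH:7]=[O:3]`. C7 is the formyl carbon, with O3 doubly bound to it and one hydrogen on it. Next to C7 stands a methylene carbon. That methylene carbon carries an ether oxygen, which in turn carries a tert-butyl group. The tert-butoxy group thus sits one carbon away from C7.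

The product is `CS[C@H]1C(=O)O[C@H]1COC(C)(C)C`, with labels `CS[C@H:8]1[C:5](=O)[O:3][C@H:7]1COC(C)(C)C`. It holds a four-membered ring and is a cyclic ester. Going round the ring one meets C8, C5, O3 and C7, and then C8 again. The methylthio group stays on C8, now a ring carbon with one hydrogen. C5 is the carbonyl carbon of the ring and keeps its double bond to the unlabelled oxygen, and O3 is the ring oxygen of the ester. The methylene carbon with its tert-butoxy group stays on C7, which also keeps its hydrogen. The two substituents thus end up on the ring carbons C8 and C7, and both carbons are drawn as stereocentres with a defined configuration.

A card of this reaction's class is counted over 33 reactions that we have computed ourselves, each with a path that joins its two ends; each is, as drawn, a [2+2] cycloaddition of a ketene with a carbonyl compound to a beta-lactone; all of them pair a monosubstituted ketene with an aliphatic aldehyde, come from parent structures in which the group on the ketene's end carbon and the group on the methylene carbon beside the formyl group are varied, pair no halogen on the ketene's end carbon with a group bound through O, N, S or Se on that methylene carbon, and have 12 to 15 non-hydrogen atoms in all; of this reaction the same holds, and the card was counted without it. At ωB97M-V/def2-TZVP//B3LYP-D3(BJ)/def2-SVP in the gas phase, all energies are electronic; a barrier counts from the separated molecules. The card's median barrier, 19.9 kcal/mol, serves as the estimate for this reaction; eight of ten of the card's barriers lie between 12.9 kcal/mol and 23.4 kcal/mol. With each member left out in turn, the median of the others misses its barrier by 4.0 kcal/mol on the mean and comes within two kcal/mol for 30% of them. Calculated, this reaction's barrier is 20.5 kcal/mol. That lies inside the span of the card's middle eight tenths. The estimate came out 0.6 kcal/mol too low, a miss smaller than the card's mean error of 4.0 kcal/mol. At the saddle point, C8-C7: between 2.22 Å and 2.47 Å in eight of ten of the card's reactions, 2.37 Å in their median, which is the estimate, 2.27 Å in the calculation, 0.10 Å apart; C5-O3: between 1.67 Å and 1.90 Å in eight of ten of the card's reactions, 1.75 Å in their median, which is the estimate, 1.87 Å in the calculation, 0.12 Å apart. Which of the two forming bonds is the longer, the estimate has right: C8-C7. The saddle point is early, judged by how far the bond changes have come.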